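Let us put the step on the board and take our time with it: `C[C:5](=[O:9])/[CH:8]=[CH:7]/Cl.C/[CH:6]=[CH:4]\c1cc(F)cc(F)c1>>C[C:5]1=[CH:8][C@H:7](Cl)[C@@H:6](C)[C@@H:4](c2cc(F)cc(F)c2)[O:9]1`.

We begin with what sits on the reacting atoms. In the left-hand molecule, C5 carries a methyl group and the oxygen O9, C8 bears only hydrogen, and C7 bears the chlorine. In the right-hand molecule, C6 carries a methyl group, and C4 carries a phenyl ring with two fluorines on it. Two bonds form: C7-C6 and O9-C4. C8-C5 rises to a double bond. C7-C8 drops to a single bond, C5-O9 drops to a single bond, and C6-C4 drops to a single bond. O9, C5, C8, C7, C6 and C4 make up the new ring of six atoms, and the saddle point we are discussing is the exo one.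

As drawn, from left to right, this step is a hetero-Diels-Alder reaction of a heterodiene with an alkene.

So we have one saddle point on the board. How high is it? And what becomes of that height when we change the kind of energy we quote, or the level we quote it at?

We need a convention before we write anything down. Energies are given in electronic energy at ωB97M-V/def2-TZVP//B3LYP-D3(BJ)/def2-SVP in the gas phase and a barrier is counted from the separated molecules, unless something else is named. On that footing, our starting value is a barrier that comes to 27.7 kcal/mol above the separated molecules, in electronic energy at ωB97M-V/def2-TZVP//B3LYP-D3(BJ)/def2-SVP in the gas phase.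

Now we go through the kinds of energy one at a time. With the zero-point term, we write a barrier that comes to 28.8 kcal/mol above the separated molecules, in electronic energy with zero-point energy at ωB97M-V/def2-TZVP//B3LYP-D3(BJ)/def2-SVP in the gas phase. Enthalpy brings us to a barrier that comes to 28.3 kcal/mol above the separated molecules, in enthalpy at ωB97M-V/def2-TZVP//B3LYP-D3(BJ)/def2-SVP in the gas phase. Free energy is the next entry, and here we note a barrier that comes to 41.7 kcal/mol above the separated molecules, in free energy (harmonic, 1 atm) at ωB97M-V/def2-TZVP//B3LYP-D3(BJ)/def2-SVP in the gas phase.

The treatment of low modes after Grimme gives each vibration an entropy between that of a harmonic oscillator and that of a free rotor, closer to the rotor the softer the vibration, while zero-point energy and enthalpy stay harmonic. With that treatment we write a barrier that comes to 43.1 kcal/mol above the separated molecules, in free energy (low modes after Grimme, 1 atm) at ωB97M-V/def2-TZVP//B3LYP-D3(BJ)/def2-SVP in the gas phase.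

The standard state is the remaining choice. Moving it, we have a barrier that comes to 39.8 kcal/mol above the separated molecules, in free energy (harmonic, 1 M) at ωB97M-V/def2-TZVP//B3LYP-D3(BJ)/def2-SVP in the gas phase. The same move with the Grimme treatment leaves us a barrier that comes to 41.2 kcal/mol above the separated molecules, in free energy (low modes after Grimme, 1 M) at ωB97M-V/def2-TZVP//B3LYP-D3(BJ)/def2-SVP in the gas phase.

Now we hold the structures still and vary the level instead. With the saddle point and the minima on both sides kept as optimised at B3LYP-D3(BJ)/def2-SVP, the barrier in electronic energy above the separated molecules in the gas phase comes to 20.3 kcal/mol at B3LYP-D3(BJ)/def2-SVP, 30.2 kcal/mol at B3LYP/6-31G(d), 24.9 kcal/mol at M06-2X/6-31G(d), 19.1 kcal/mol at PBE0-D3(BJ)/def2-SVP and 27.7 kcal/mol at ωB97M-V/def2-TZVP.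

We can also set each one against the level on which the geometries were optimised. From B3LYP-D3(BJ)/def2-SVP to B3LYP/6-31G(d)//B3LYP-D3(BJ)/def2-SVP the barrier, counted from the separated molecules, rises by 9.9 kcal/mol; both barriers are in electronic energy in the gas phase. Next, from B3LYP-D3(BJ)/def2-SVP to M06-2X/6-31G(d)//B3LYP-D3(BJ)/def2-SVP the barrier, counted from the separated molecules, rises by 4.6 kcal/mol; both barriers are in electronic energy in the gas phase. Finally, from B3LYP-D3(BJ)/def2-SVP to PBE0-D3(BJ)/def2-SVP//B3LYP-D3(BJ)/def2-SVP the barrier, counted from the separated molecules, falls by 1.2 kcal/mol; both barriers are in electronic energy in the gas phase.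

Where does the step lead?

The path ends with a -23.5 kcal/mol reaction energy between the minima at the two ends of the path, in electronic energy at ωB97M-V/def2-TZVP//B3LYP-D3(BJ)/def2-SVP in the gas phase.

We also note a -20.0 kcal/mol reaction energy between the minima at the two ends of the path, in electronic energy at B3LYP-D3(BJ)/def2-SVP in the gas phase.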